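The step under discussion is drawn as `N#CC[C:5]1=[CH:2][C:1](=O)[C@@H:8]1Cl>>N#CC/[C:5]([CH:2]=[C:1]=O)=[CH:8]/Cl`. The reactant holds a four-membered ring of carbons. C1 is the carbonyl carbon of that ring, and it is bonded to C8, which bears the chlorine and one hydrogen. The other neighbour of C8 is C5, which bears the cyanomethyl group and is joined by a double bond to C2. C2 is bonded to C1, and this completes the ring. Read across the arrow, the C1-C8 bond breaks. C1-C2 rises to a double bond, C5-C8 rises to a double bond, and C2-C5 drops to a single bond. C8 keeps its chlorine, C5 keeps its cyanomethyl group, and the cyano group stands outside the bond changes drawn.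

The step drawn here, read from left to right, is an electrocyclic ring opening of a cyclobutenone to a vinylketene.

The saddle point and the minima on both sides were optimised at B3LYP-D3(BJ)/def2-SVP in the gas phase, and every other level below is a single point on those geometries. How high is the barrier at that level, what does the reaction energy come to, and how far do these numbers differ from level to level? Barriers are counted from the reactant at its lowest located minimum; unless something else is named they are given in electronic energy, in the gas phase, at B3LYP-D3(BJ)/def2-SVP. The calculation gives a barrier in electronic energy above the reactant at its lowest located minimum at B3LYP-D3(BJ)/def2-SVP in the gas phase that comes to 33.1 kcal/mol. The whole step comes out with a reaction energy of -6.2 kcal/mol in electronic energy between the separate, relaxed molecules of the two sides at B3LYP-D3(BJ)/def2-SVP in the gas phase.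

The basis set is the first thing to change, and the next level is B3LYP-D3(BJ)/def2-TZVP. A single point there gives a barrier in electronic energy above the reactant at its lowest located minimum at B3LYP-D3(BJ)/def2-TZVP//B3LYP-D3(BJ)/def2-SVP in the gas phase that comes to 31.6 kcal/mol. For the whole step, the computed value is a reaction energy of -7.3 kcal/mol in electronic energy between the separate, relaxed molecules of the two sides at B3LYP-D3(BJ)/def2-TZVP//B3LYP-D3(BJ)/def2-SVP in the gas phase. As a shift, in electronic energy in the gas phase, the change from B3LYP-D3(BJ)/def2-SVP to B3LYP-D3(BJ)/def2-TZVP//B3LYP-D3(BJ)/def2-SVP lowers the barrier, counted from the reactant at its lowest located minimum, by 1.5 kcal/mol.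

The two remaining levels use another functional, each with a basis set of its own. The first of these gives a barrier in electronic energy above the reactant at its lowest located minimum at M06-2X/6-311+G(d,p)//B3LYP-D3(BJ)/def2-SVP in the gas phase that comes to 35.8 kcal/mol. The whole step there comes out with a reaction energy of -3.9 kcal/mol in electronic energy between the separate, relaxed molecules of the two sides at M06-2X/6-311+G(d,p)//B3LYP-D3(BJ)/def2-SVP in the gas phase. As a shift, in electronic energy in the gas phase, the change from B3LYP-D3(BJ)/def2-SVP to M06-2X/6-311+G(d,p)//B3LYP-D3(BJ)/def2-SVP raises the barrier, counted from the reactant at its lowest located minimum, by 2.7 kcal/mol.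

The second of the pair gives a barrier in electronic energy above the reactant at its lowest located minimum at M06-2X/6-31G(d)//B3LYP-D3(BJ)/def2-SVP in the gas phase that comes to 36.8 kcal/mol. For the whole step, the calculation finds a reaction energy of -2.4 kcal/mol in electronic energy between the separate, relaxed molecules of the two sides at M06-2X/6-31G(d)//B3LYP-D3(BJ)/def2-SVP in the gas phase. As a shift, in electronic energy in the gas phase, the change from B3LYP-D3(BJ)/def2-SVP to M06-2X/6-31G(d)//B3LYP-D3(BJ)/def2-SVP raises the barrier, counted from the reactant at its lowest located minimum, by 3.7 kcal/mol.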